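I start with the drawing. `COC(=O)C1(C(=O)OC)CC[C:9](=[O+:4][O-:8])CC1>>COC(=O)C1(C(=O)OC)CC[C:9]2(CC1)[O:4][O:8]2` C9 is a ring carbon, and that ring has six members. C9 carries O4, and O4 carries O8. O4 has the positive formal charge and O8 the negative one. In the ring, a methylene group stands on each side of C9. Two methyl ester groups sit on one ring carbon, the carbon opposite C9. So neither ester group is on a reacting atom.

Now the bonds. C9-O8 forms. A three-membered ring of C9, O4 and O8 closes. C9-O4 drops to a single bond. In the product no atom carries a formal charge. As drawn, from left to right, this step is a closure of a carbonyl oxide to a dioxirane.

I work from one set of structures. The saddle point and the minima on both sides were optimised at B3LYP-D3(BJ)/def2-SVP in gas phase. Every other level is a single point on those structures. How high is the barrier for this step? How far does that number differ from level to level? What reaction energy comes with it? I hold these questions open until I reach each answer.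

First I fix the convention: unless something else is named, an energy here is an electronic energy at B3LYP-D3(BJ)/def2-SVP in the gas phase and a barrier is counted from the reactant at its lowest located minimum.

I take the shifts before the barriers, and I begin with the dispersion term. At B3LYP-D3(BJ)/def2-SVP, in electronic energy, the D3(BJ) dispersion term moves the barrier, counted from the reactant at its lowest located minimum, by 0.1 kcal/mol: the two values count as about the same. Next I change the basis set. From B3LYP-D3(BJ)/def2-SVP to B3LYP-D3(BJ)/6-31G(d)//B3LYP-D3(BJ)/def2-SVP the barrier, counted from the reactant at its lowest located minimum, moves by 0.9 kcal/mol: the two values count as about the same; both barriers are in electronic energy in the gas phase. Now I keep the original basis set and swap the functional. from B3LYP-D3(BJ)/def2-SVP to PBE0-D3(BJ)/def2-SVP//B3LYP-D3(BJ)/def2-SVP the barrier, counted from the reactant at its lowest located minimum, rises by 1.4 kcal/mol; both barriers are in electronic energy in the gas phase. Then I take a third functional with that same basis set. From B3LYP-D3(BJ)/def2-SVP to ωB97X-D/def2-SVP//B3LYP-D3(BJ)/def2-SVP the barrier, counted from the reactant at its lowest located minimum, moves by 0.9 kcal/mol: the two values count as about the same; both barriers are in electronic energy in the gas phase.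

Now I want the barriers themselves, in that same order of levels. Keeping the structures of the saddle point and of the minima on both sides as B3LYP-D3(BJ)/def2-SVP gave them, the barrier in electronic energy above the reactant at its lowest located minimum in the gas phase is 24.3 kcal/mol at B3LYP-D3(BJ)/def2-SVP, 24.4 kcal/mol at B3LYP/def2-SVP, 23.4 kcal/mol at B3LYP-D3(BJ)/6-31G(d), 25.7 kcal/mol at PBE0-D3(BJ)/def2-SVP and 25.2 kcal/mol at ωB97X-D/def2-SVP.

That leaves the other end of the path. Where does the product stand relative to the reactant? I go through the levels once again, in the same order. The series opens with a reaction energy that comes to -21.0 kcal/mol between the reactant and the product, each at its lowest located minimum, in electronic energy at B3LYP-D3(BJ)/def2-SVP in the gas phase. Next comes a reaction energy that comes to -21.0 kcal/mol between the reactant and the product, each at its lowest located minimum, in electronic energy at B3LYP/def2-SVP//B3LYP-D3(BJ)/def2-SVP in the gas phase. Then I have a reaction energy that comes to -21.7 kcal/mol between the reactant and the product, each at its lowest located minimum, in electronic energy at B3LYP-D3(BJ)/6-31G(d)//B3LYP-D3(BJ)/def2-SVP in the gas phase. After that stands a reaction energy that comes to -24.1 kcal/mol between the reactant and the product, each at its lowest located minimum, in electronic energy at PBE0-D3(BJ)/def2-SVP//B3LYP-D3(BJ)/def2-SVP in the gas phase. The series closes with a reaction energy that comes to -25.2 kcal/mol between the reactant and the product, each at its lowest located minimum, in electronic energy at ωB97X-D/def2-SVP//B3LYP-D3(BJ)/def2-SVP in the gas phase.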